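`N#C[C:6]1=[CH:2][CH:7]=[CH:4]C1.C[CH:1]=[O:3]>>C[C@H:1]1[C@@H:4]2C[C@@:6](C#N)([CH:2]=[CH:7]2)[O:3]1`

`C[C:6]1=[CH:2][CH:7]=[CH:4]C1.C[CH:1]=[O:3]>>C[C@@:6]12C[C@@H:4]([CH:7]=[CH:2]1)[C@@H:1](C)[O:3]2`

One class holds both reactions shown: taken from left to right as drawn, either one is a hetero-Diels-Alder reaction of a diene with a heterodienophile.

One group is exchanged between the two structures: the cyano group of the cyano member stands as a methyl group in the methyl member. The left-hand side of each reaction holds two molecules. One is a substituted cyclopentadiene, a five-membered ring in which C2-C6 and C4-C7 are double bonds, C7-C2 is the single bond between them, and a methylene carbon links C4 to C6. The other is acetaldehyde, whose carbonyl bond is C1-O3. The right-hand side of each reaction holds one bicyclic molecule. Two bonds form in both members, C4-C1 and C6-O3, and they complete a six-membered ring of C4, C1, O3, C6, C2 and C7, with the methylene carbon as a bridge between C4 and C6. C1-O3, C2-C6 and C4-C7 each drop to a single bond, and C7-C2 rises to a double bond. No bond between two atoms breaks. The exchanged group sits directly on C6 on both sides, on an atom whose bonds change: on the left-hand side C6 is an end of the diene, and on the right-hand side it is a bridgehead bonded to O3.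

Structures are not part of the comparison: reactants and products are those of B3LYP-D3(BJ)/def2-SVP, and so are the harmonic frequencies; for both members the reaction energy is taken between the separate, relaxed molecules of the two sides, right-hand side less left-hand side; the reaction energies compared come from the single level B3LYP-D3(BJ)/def2-SVP, for the gas phase; lower means more negative or less positive, and a lower member is named only where the two differ by more than 1.0 kcal/mol; each free energy is that of ideal gases at 1 atm and 298.15 K; both reactions join two molecules into one; the entropy lost with the free motion of two molecules enters only the free energy, with a plus sign. In electronic energy the reaction energy of the cyano member is -1.4 kcal/mol and that of the methyl member -10.1 kcal/mol: the methyl member is lower in reaction energy by 8.7 kcal/mol. In free energy, 17.2 kcal/mol is computed as the reaction energy of the cyano member, 9.1 kcal/mol as that of the methyl member, so that the methyl member lies 8.1 kcal/mol lower. The difference, the methyl member's reaction energy less the cyano member's, is itself a reaction energy: that of a formal exchange, the methyl member's reaction run forwards and the cyano member's run backwards. On going from electronic energy to free energy the reaction energy of the cyano member shifts by +18.6 kcal/mol, the one of the methyl member by +19.2 kcal/mol; with its sign, the difference is -8.7 kcal/mol before and -8.1 kcal/mol after the change, 0.6 kcal/mol apart. Within the class (479 counted pairs from 470 reactions), 0.3 kcal/mol is the median size of a difference's change, 18.9 kcal/mol that of a reaction energy's shift; in eight pairs out of ten the change is 0.7 kcal/mol or less; 337 pairs can be ranked in electronic energy, and in free energy the ranking is unchanged in 317, reversed in none and lost, as too close, in 20; this pair was itself counted. Looking ahead to the next pair of this class, estimate the difference in free energy by the one in electronic energy; eight times out of ten the two lie within 0.7 kcal/mol; of the 337 ranked pairs the ranking survives in 317; one reaction energy alone shifts by 18.9 kcal/mol in the median, at least double the 0.3 kcal/mol of a difference; agreement between the two settings is counted; the accuracy of the harmonic treatment is a separate matter. This pair: a change of 0.6 kcal/mol in the difference, within the 0.7 kcal/mol that covers eight pairs in ten; and the methyl member keeps the lower reaction energy from electronic energy to free energy.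

How often such an estimate holds was counted on some computed cases of the class; for further cases it may hold less often.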